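Let's start at the reactant end of the path, with both partners as drawn: `C/[N+:9]([CH2-:1])=[CH:3]\[C:5](C)=O.C/[CH:2]=[CH:8]/CC#N>>C[N:9]1[CH2:1][C@H:8](CC#N)[C@@H:2](C)[C@@H:3]1[C:5](C)=O`. As drawn, from left to right, this step is a 1,3-dipolar cycloaddition of an azomethine ylide to an alkene.

Take the left-hand partner, `C/[N+:9]([CH2-:1])=[CH:3]\[C:5](C)=O`, and read it atom by atom with me. N9 carries a methyl group and is drawn with a plus sign. C1 is a methylene end, drawn with a minus sign and bonded to N9. C3 is joined to N9 by a double bond, holds one hydrogen and is bonded to C5, the carbonyl carbon of an acetyl group. Now the other partner, `C/[CH:2]=[CH:8]/CC#N`. Its double bond is C2-C8. C2 carries a methyl group, and C8 carries a cyanomethyl group.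

Compare these labels with the right-hand side of the reaction. C3 is bonded to C2 there, and C1 to C8, so two bonds form: C3-C2 and C1-C8. C2-C8 drops to a single bond, and so does C3-N9. The product, `C[C:5](=O)[C@H:3]1[C@H:2](C)[C@@H:8](CC#N)[CH2:1][N:9]1C`, holds a five-membered ring with one nitrogen atom in it. In that ring, C3 holds the acetyl group, C2 the methyl group, C8 the cyanomethyl group, and N9 its own methyl group.

Left open by the drawing are where the transition state lies on the path, how high it stands, and how far the two new bonds have come there. For what comes next, the level is B3LYP-D3(BJ)/def2-SVP in the gas phase, the energies are given in electronic energy and a barrier is counted from the complex of the two partners, unless something else is named. Also, the bond orders are of Wiberg's kind, in the IAO basis and the charges are IAO charges.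

Where does the transition state lie on this path? The transition state is reached at 43% of the stretch of the path in which the bonds change. Look at C3-C2 and C1-C8 at that point: 43% into the stretch of the path in which the bonds change, the electronic energy at B3LYP-D3(BJ)/def2-SVP in the gas phase stands at 9.2 kcal/mol above the complex of the two partners; C3-C2 is 2.47 Å long (bond order 0.26), C1-C8 is 2.23 Å long (0.36).

How high is this saddle point? The calculation gives a barrier of 9.2 kcal/mol at B3LYP-D3(BJ)/def2-SVP in the gas phase, in electronic energy, above the complex of the two partners. Beside it stands a barrier of 11.5 kcal/mol at ωB97M-V/def2-TZVP//B3LYP-D3(BJ)/def2-SVP in the gas phase, in electronic energy, above the complex of the two partners.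

Early or late? Early or late is judged here by the bond orders: on average the two forming bonds have come 32% of their way at the transition state (early under 40%, late over 60%), which makes it early; the place on the way, in per cent of the stretch, is a second measure. The optimised transition state is exo, with methyl as the reference group, and has the acetyl carbonyl group s-cis to the reacting C3-N9 double bond. The path has a single stage.

Stay with C3-C2 and C1-C8 and move on along the path: 99% into the stretch of the path in which the bonds change, the electronic energy at B3LYP-D3(BJ)/def2-SVP in the gas phase stands at 27.6 kcal/mol below the complex of the two partners; C3-C2 is 1.73 Å long (bond order 0.87), C1-C8 is 1.56 Å long (0.96). The path goes on beyond the point at 99% of that stretch: the energy there is still 11.8 kcal/mol above the minimum at the product end of the path. The step comes with a -39.4 kcal/mol reaction energy at B3LYP-D3(BJ)/def2-SVP in the gas phase, in electronic energy, between the minima at the two ends of the path. For steps of this kind the more reliable ωB97M-V/def2-TZVP puts the reaction energy about 9 kcal/mol lower than B3LYP-D3(BJ)/def2-SVP does, which would make it about -48 kcal/mol for this step.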